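We start with the bonds, and we put the step on the board: `[Rh+2:1]<-1<-2<-3<-4(<-[n:3]5c6c(c(nc5-c5c(OCC)ccc[cH:4]5)O)[nH]nc6CCC)([O:2]C(=[O:6])C)<-[c]5(C)[c]1([c]4(C)[c-]3([c]25C)C)C>>[Rh+2:1]<-1<-2<-3<-4<-5(<-[c]6([c-]5([c]2(C)[c]4(C)[c]63C)C)C)(<-[O:2]=C(C)[OH:6])[c:4]2c(-c3[n:3]1c1c(c(O)n3)[nH]nc1CCC)c(ccc2)OCC`. By the drawing, Rh1-C4 and H4-O6 form, and C4-H4 breaks. In kind, the step is a metalation of an aromatic carbon by rhodium, with the proton passed to a bound carboxylate. At the start Rh1 carries pentamethylcyclopentadienyl and acetate. Rh1 also holds N3, the pyrimidine nitrogen, while O2 carries the acetate to the metal and leaves O6 free. C4 bears H4 at an ortho position of the aryl ring, and the ethoxy group takes the far ortho position. The system bears a single positive charge, and no counterion was included. Both energies and geometries were computed with OrbMol v2 (a neural network potential).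

The forecaster saw the drawing, the type of step and a note on the start, and no number, and it took the metal for a cationic centre held by an electron-rich ring. It reasoned that acetate, bound through O2, left O6 free as an internal base while N3 steered rhodium towards the ortho carbon, in a concerted transfer where rhodium acted as the electrophile and O6 took H4. It saw the ethoxy group on the far ortho position, clear of C4, yet judged that this group and the fused heterocycle resisted the near-coplanar shape the new metallacycle needed, and that the crowded pyrimidine nitrogen pressed against the ring on the metal. It gave the donating ethoxy group only a weak push at C4, which lay meta to it. From this it settled on a moderate barrier, counted from a start perhaps stabilised by weak contacts. It judged the end mildly uphill, with a strong rhodium-acetate bond traded for a rhodium-aryl bond, acetic acid held through its carbonyl oxygen, and charge separation going unrewarded in the gas phase. It placed the saddle point central to slightly late, with the bond from Rh1 to C4 almost formed and C4-H4 well stretched.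

Now we walk the path. How far does the metal travel towards C4? Rh1-C4 moves from 2.82 Å at the outset to 2.22 Å at the top and to 2.02 Å at the finish. The guess of 2.23 Å for Rh1-C4 in the transition structure came out 0.01 Å too long. What happens to the hydrogen on its way across? At the outset C4-H4 is 1.09 Å, at the top 1.32 Å, and at the top H4-O6 is 1.32 Å, at the finish 0.98 Å. The guess of 1.35 Å for C4-H4 at the saddle ended up 0.03 Å too long. The angle C4-H4-O6 is 167° at the top. What does the acetate do while it takes the hydrogen? At the outset Rh1-O2 is 2.03 Å, at the top 2.10 Å, at the finish 2.18 Å. We add the geometry at the metal: at the top the angle O2-Rh1-C4 comes to 98°, and the angle N3-Rh1-C4 goes from 76° at the top to 78° at the finish.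

Then we turn to the energies. OrbMol v2 imitates ωB97M-V/def2-TZVPD; a small network trained at this level on like steps corrected the electronic energies. Zero-point energy is missing from the electronic energies, and a hydrogen moves in this step, and opening the carboxylate chelate comes before this step and is not in the barrier. Numbers mean gas-phase electronic energy, measured from the starting form. The path climbs to a saddle point 9.1 kcal/mol above the start. One initial conformer stands behind the barrier. On the barrier the forecaster named 15.0 kcal/mol, which is 5.9 kcal/mol too high. The step ends 8.1 kcal/mol below its start, and the board carries a barrier of 17.2 kcal/mol for the way back. The forecast of 4.0 kcal/mol for the end minus the start was 12.1 kcal/mol too high.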